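`COC[C:3](COC)=[S+:7][O-:4].FC(F)(F)[C:5]#[CH:6]`

Let us put one position on the board and stay with it: the group on C3. Each member carries two copies of that group, and we try four groups there, in this order: methoxymethyl, hydrogen, cyanomethyl and cyclopropyl.

We draw the whole step once, for the first of them: `COC[C:3](COC)=[S+:7][O-:4].FC(F)(F)[C:5]#[CH:6]>>COC[C:3]1(COC)[S:7][O:4][C:5](C(F)(F)F)=[CH:6]1`. The partner stays the same in all four members. It is `[CH:6]#[C:5]C(F)(F)F`, an alkyne with the trifluoromethyl group on C5 and a hydrogen on C6. The other molecule brings the chain of C3, S7 and O4, with a double bond from C3 to S7, a formal plus charge on S7 and a formal minus charge on O4.

Now we read off what has to happen. Two new bonds appear in the product, C3-C6 and O4-C5. Nothing breaks outright. C3-S7 drops to a single bond, C6-C5 goes from triple to double as drawn, and the formal charges on S7 and O4 are gone. At the transition state the reacting atoms form a ring of five atoms, in every member.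

What differs, then? The change sits on C3 itself, the carbon that takes the new bond to C6, and the first atom of each group is bonded directly to that reacting carbon. Let us sort the reactants as drawn. In `[CH2:3]=[S+:7][O-:4]` the carbon bears two hydrogens and stands alone in the group of four. In `COC[C:3](COC)=[S+:7][O-:4]` and `N#CC[C:3](CC#N)=[S+:7][O-:4]` a methylene links C3 to the rest of each group: that methylene carries a methoxy oxygen in the first and a cyano group in the second. In `[O-:4][S+:7]=[C:3](C1CC1)C1CC1` each group is a ring of three carbons, joined to C3 through one of its ring atoms. The atoms that take up the new bonds and the size of the ring are shared by all four.

That leaves us with open questions on the board. How high is the climb for each group? How far have the bonds come at the top of it? And which other quantity changes from member to member along with the climb?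

We take the height of the climb now, with one convention beside it: barriers are counted from the separated molecules; unless something else is named they are given in electronic energy, in the gas phase, at ωB97M-V/def2-TZVP//B3LYP-D3(BJ)/def2-SVP. For the first pair on the board, the barrier in electronic energy above the separated molecules at ωB97M-V/def2-TZVP//B3LYP-D3(BJ)/def2-SVP in the gas phase for the hydrogen member, 19.9 kcal/mol, is higher than that for the methoxymethyl member, 18.1 kcal/mol. For the remaining pair, the barrier in electronic energy above the separated molecules at ωB97M-V/def2-TZVP//B3LYP-D3(BJ)/def2-SVP in the gas phase for the cyanomethyl member, 20.4 kcal/mol, and that for the cyclopropyl member, 21.1 kcal/mol, are about the same. Across the four groups we have a range of 3.0 kcal/mol between the lowest and the highest value of the barrier in electronic energy above the separated molecules at ωB97M-V/def2-TZVP//B3LYP-D3(BJ)/def2-SVP in the gas phase in the series.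

Next we look inside the saddle point, and for that we need a second convention: the charges are IAO charges and the bond orders are of Wiberg's kind, in the IAO basis, at B3LYP-D3(BJ)/def2-SVP. How far along are the new bonds? The distance C3-C6 can be read from the optimised structures, and there we find C3-C6 at 2.24 Å at the transition state of the methoxymethyl member and C3-C6 at 2.21 Å at the transition state of the hydrogen member. Beside those stand C3-C6 at 2.25 Å at the transition state of the cyanomethyl member and C3-C6 at 2.29 Å at the transition state of the cyclopropyl member. Bond orders take both new bonds into account: on average the two forming bonds stand at 28% of their change in bond order at the transition state of the methoxymethyl member, and on average the two forming bonds stand at 29% of their change in bond order at the transition state of the hydrogen member. For the other pair, on average the two forming bonds stand at 30% of their change in bond order at the transition state of the cyanomethyl member, and on average the two forming bonds stand at 30% of their change in bond order at the transition state of the cyclopropyl member. Along the reaction path, the transition state is early in all four members.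

How evenly do the two new bonds come in? In rising order of the synchronicity at the transition state: the hydrogen member, 0.84, and the methoxymethyl member, 0.88, and the cyanomethyl member, 0.89, about the same; the cyclopropyl member, 0.99.

We turn to the charges and look at C6, the alkyne carbon that carries the hydrogen, where the calculation has C6 with a charge of -0.22 e at the transition state of the methoxymethyl member and C6 with a charge of -0.19 e at the transition state of the hydrogen member. The other pair shows C6 with a charge of -0.20 e at the transition state of the cyanomethyl member and C6 with a charge of -0.23 e at the transition state of the cyclopropyl member.

Now we come to C3 itself, the carbon that bears the groups we are varying. In rising order of the charge on C3 at the transition state: the hydrogen member, -0.45 e; the methoxymethyl member, -0.15 e; the cyanomethyl member, -0.12 e; the cyclopropyl member, -0.08 e.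

Does the charge on C3 at the transition state go along with the barrier?

Among the four members, in three of the four pairs that differ in both, the lower barrier in electronic energy above the separated molecules at ωB97M-V/def2-TZVP//B3LYP-D3(BJ)/def2-SVP in the gas phase goes with the more negative charge on C3 at the transition state, in the other one with the less negative.

Now the reaction energies. In rising order of the reaction energy in electronic energy between the separate, relaxed molecules of the two sides at ωB97M-V/def2-TZVP//B3LYP-D3(BJ)/def2-SVP in the gas phase: the methoxymethyl member, -59.0 kcal/mol; the cyanomethyl member, -57.0 kcal/mol, and the hydrogen member, -56.5 kcal/mol, about the same; the cyclopropyl member, -52.3 kcal/mol.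

Does the reaction energy go along with the barrier here?

Among the four members, in every pair that differs in both, the lower barrier in electronic energy above the separated molecules at ωB97M-V/def2-TZVP//B3LYP-D3(BJ)/def2-SVP in the gas phase goes with the lower reaction energy between the separate, relaxed molecules of the two sides.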